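Which bonds are made and broken in `O=C(C(F)(F)F)[C:5]1=[CH:9][C@@H:1](c2ccccc2)[N:2]=[N:6][CH2:7]1>>O=C(C(F)(F)F)[C:5](/[CH:9]=[CH:1]\c1ccccc1)=[CH2:7].[N:2]#[N:6]`, and what does each reacting atom bear once they have changed?

As drawn, from left to right, this step is a retro-Diels-Alder loss of dinitrogen from a 3,6-dihydropyridazine to a diene.

Two bonds have to break, C1-N2 and C7-N6, and no bond forms between atoms that were unconnected. Four bonds change their drawn order: C1-C9 rises to a double bond, C5-C7 rises to a double bond, C9-C5 drops to a single bond, and N6-N2 rises to a triple bond.

The reactant is a six-membered ring of four carbon atoms and two nitrogen atoms, read round in the order C5, C9, C1, N2, N6, C7. The two nitrogen atoms are neighbours, joined by the N6-N2 double bond, with N2 attached to C1 and N6 attached to C7. The one carbon-carbon double bond of the ring is C9-C5. C5 carries the trifluoroacetyl group, a ketone carbonyl bearing a trifluoromethyl group, which stands outside the ring. C9 bears one hydrogen. C1 is the stereocentre of the ring and bears one hydrogen and the phenyl group. C7 is a methylene carbon between N6 and C5.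

The two nitrogen atoms leave as dinitrogen, `N#N`, and the ring is gone. The organic product, `[CH2:7]=[C:5](/[CH:9]=[CH:1]\c1ccccc1)C(=O)C(F)(F)F`, is an open chain with two new carbon-carbon double bonds linked through C9-C5: C7 is a terminal methylene end, and the phenyl group on C1 and C5 stand cis across C1-C9 as drawn.

Counted from the reactant at its lowest located minimum: electronic energies, gas phase, geometries from B3LYP-D3(BJ)/def2-SVP throughout. 8.1 kcal/mol at B3LYP/def2-SVP, 7.3 kcal/mol at B3LYP-D3(BJ)/def2-SVP: this step's barrier moves by -0.8 kcal/mol between the two. Eight of ten of the 326 steps of its class computed alike show a move between -0.8 kcal/mol and +0.4 kcal/mol, with a median of -0.2 kcal/mol: this step lies at the lower edge of that span. The class's median move, -0.2 kcal/mol, is small: what counts on a next step of this class computed alike is the allowance: the barrier at B3LYP/def2-SVP with the median added came within 0.6 kcal/mol of the barrier at B3LYP-D3(BJ)/def2-SVP in eight of ten or more of these steps. Held against this step: the sum, 7.9 kcal/mol, lies 0.6 kcal/mol from the barrier at B3LYP-D3(BJ)/def2-SVP, 7.3 kcal/mol: inside the allowance.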